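The bonds to be made and broken are read from the reaction as drawn: `[CH2:3]=[O+:2][O-:7].c1coc([CH:1]=[CH2:8])c1>>c1coc([C@H:1]2[O:7][O:2][CH2:3][CH2:8]2)c1`. As drawn, from left to right, this step is a 1,3-dipolar cycloaddition of a carbonyl oxide to an alkene. On the left stand two molecules. The carbonyl oxide `[CH2:3]=[O+:2][O-:7]` is a chain of three atoms: the methylene carbon C3, doubly bonded to O2, which carries a formal positive charge, and O7 at the other end, which carries a formal negative charge. The alkene `[CH2:8]=[CH:1]c1ccco1` is a furan ring carrying a vinyl group, with C1 as the vinyl carbon on the ring and C8 as the methylene end. On the right stands one molecule, `c1coc([C@@H:1]2[CH2:8][CH2:3][O:2][O:7]2)c1`. Two bonds are new there: C3-C8 forms between the two methylene carbons, and O7-C1 forms between the terminal oxygen and the carbon bearing the furan ring. C3-O2 drops to a single bond. C8-C1 drops to a single bond. The formal charges on O2 and O7 are gone in the product. The new ring has five members, C1, O7, O2, C3 and C8, with its two oxygens adjacent. The furan ring stands on C1, attached through the ring carbon next to the furan oxygen. C3 and C8 each carry two hydrogens and no substituent. C1 is drawn as a stereocentre in the product. Everything here is at B3LYP-D3(BJ)/def2-SVP in the gas phase, the geometries and harmonic frequencies too; the two reaction energies told here are taken between the separate, relaxed molecules of the two sides, as the product side's energy less the reactant side's; in this class two molecules become one; 298.15 K, every species an ideal gas at 1 atm. The correction of this step is +17.3 kcal/mol: its reaction energy is -62.8 kcal/mol in electronic energy and -45.5 kcal/mol in free energy. Two molecules end as one, so free motion has turned into vibration: the entropy term alone comes to +13.3 kcal/mol; the rest of the correction, +4.0 kcal/mol, is zero-point energy and thermal enthalpy. For the 22,021 computed steps of whatever class in which two molecules become one, the largest with 28 non-hydrogen atoms, the median correction is +18.1 kcal/mol, four in five from +16.1 kcal/mol to +19.7 kcal/mol; for a step whose class is not counted, that gives: electronic reaction energy plus 18.1 kcal/mol, margin 2.0 kcal/mol. The margin is too narrow for some kinds of joining, though, whose correction is only about 15 kcal/mol. Narrowed to this class (241 counted steps) the median correction is +17.9 kcal/mol and four in five fall between +17.2 kcal/mol and +18.6 kcal/mol; the step told here stands inside that range. For a further step of the class: add 17.9 kcal/mol to its electronic reaction energy to obtain the one in free energy; margin 0.7 kcal/mol (how far that range reaches from its median); what the margin covers is the correction's spread, not the error of a reaction energy. Worked on this step, the rule by the count of molecules gives -44.7 kcal/mol; computed: -45.5 kcal/mol; 0.8 kcal/mol apart, inside the count's margin of 2.0 kcal/mol. The class's rule, worked likewise: -62.8 kcal/mol plus 17.9 kcal/mol gives -44.9 kcal/mol, 0.6 kcal/mol from the computed -45.5 kcal/mol, inside the class's margin of 0.7 kcal/mol; on this step the class's rule is the closer of the two.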